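In the reaction `C[C@@H:7]1[C:6](c2ccccc2F)=[CH:4][CH2:5][S:9]1(=O)=O>>C/[CH:7]=[C:6](/c1ccccc1F)[CH:4]=[CH2:5].O=[S:9]=O`, the bonds that have to be broken are C7-S9 and C5-S9. As drawn, from left to right, this step is a cheletropic loss of sulfur dioxide from a 3-sulfolene to a diene.

The left side is a single molecule built on a five-membered ring of four carbons and one sulfur. The ring runs S9, C7, C6, C4, C5 and back to S9, with a double bond between C6 and C4. S9 carries two oxygens, each drawn with a double bond. C7 bears a methyl group and one hydrogen, and it is drawn as a stereocentre with a defined configuration. C5 is a methylene group. C6 bears a phenyl ring with a fluorine on the ring carbon next to the point of attachment, and C4 bears one hydrogen.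

The right side holds two separate molecules. One is sulfur dioxide, with S9 between its two oxygens and bonded to no carbon. The other is an open chain of four carbons in the sequence C7, C6, C4, C5. In this chain, C7-C6 rises to a double bond, C4-C5 rises to a double bond, and C6-C4 drops to a single bond. C5 is a methylene end of the chain. C7 is no longer a stereocentre, and the new double bond at C7 is drawn with the methyl group and the fluorophenyl ring on opposite sides.

By reaction energy is meant the difference between the separate, relaxed molecules of the two sides; both levels are run on one set of geometries, from B3LYP-D3(BJ)/def2-SVP; the comparison is of electronic energies in the gas phase. This step's reaction energy reads 4.6 kcal/mol at B3LYP/def2-SVP and 12.6 kcal/mol at B3LYP-D3(BJ)/def2-SVP: the reaction energy shifts by +8.0 kcal/mol. Within the class, over 493 counted steps, the shift has its median at +7.6 kcal/mol; +6.3 kcal/mol to +10.1 kcal/mol holds eight of ten; this step is among those counted and lies inside that span. With a further step of this class in hand, add 7.6 kcal/mol to the value at B3LYP/def2-SVP, and the result estimates that step's reaction energy at B3LYP-D3(BJ)/def2-SVP; 2.5 kcal/mol is the margin (how far that span reaches from its median); the margin is on the shift between the two levels alone, not on how accurate either level is. Worked on this step, 4.6 kcal/mol plus 7.6 kcal/mol makes 12.2 kcal/mol, where B3LYP-D3(BJ)/def2-SVP gives 12.6 kcal/mol; the two values lie 0.4 kcal/mol apart, inside the margin. B3LYP-D3(BJ)/def2-SVP puts this step's reaction energy too low: on the same geometries ωB97M-V/def2-TZVP gives +21.1 kcal/mol.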